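Student: Which bonds have to be made and broken in `CC(=O)[N-:5][N+:6](C)=[CH2:9].CNC(=O)[CH:3]=[CH2:2]>>CNC(=O)[C@@H:3]1[CH2:9][N:6](C)[N:5](C(C)=O)[CH2:2]1`?

Tutor: Two bonds have to be made, C9-C3 and N5-C2, while C9-N6 and C3-C2 each drop to a single bond; as drawn, each of those two remains as a single bond in the product. The step drawn here, read from left to right, is a 1,3-dipolar cycloaddition of an azomethine imine to an alkene. Let us take the molecules one at a time. The azomethine imine is `[CH2:9]=[N+:6](C)[N-:5]C(C)=O`. Its C9 is a methylene end with two hydrogens, double-bonded to N6. N6 bears the formal positive charge and a methyl group. N5 bears the formal negative charge, and the carbonyl carbon of an acetyl group is bonded directly to it. The alkene is `[CH2:2]=[CH:3]C(=O)NC`. Its C2 is a methylene end with two hydrogens. Its C3 bears one hydrogen, and the carbonyl carbon of the methylcarbamoyl group is bonded directly to it. Neither of these two molecules contains a ring. The product is `CNC(=O)[C@@H:3]1[CH2:9][N:6](C)[N:5](C(C)=O)[CH2:2]1`, one neutral molecule with a five-membered ring made up of C2, C3, C9, N6 and N5. The formal charges on N5 and N6 are gone. C3 is now a stereocentre, drawn with one configuration.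

Geometries, harmonic frequencies and energies are all computed at B3LYP-D3(BJ)/def2-SVP in the gas phase; both reaction energies are differences between the separate, relaxed molecules of the two sides, product side less reactant side; the class is one in which two molecules become one. This step's reaction energy is -47.4 kcal/mol in electronic energy and -42.2 kcal/mol with zero-point energy: a correction of +5.2 kcal/mol. Zero-point energy is what vibrations hold even at absolute zero; one molecule made from two has more vibrations than the two had together. Across all classes, over 22,029 computed steps in which two molecules become one (none larger than 28 non-hydrogen atoms), the corrections have their median at +4.5 kcal/mol; +3.4 kcal/mol to +5.6 kcal/mol holds four in five; where no class is known, add 4.5 kcal/mol to the electronic reaction energy and keep a margin of 1.1 kcal/mol. That margin comes from the classes counted, most of them cycloadditions, and holds less often outside them. For the 238 steps counted in this class alone the correction has a median of +4.7 kcal/mol and spans +4.3 kcal/mol to +5.1 kcal/mol in four cases of five; this step's own correction lies over that range. The reaction energy with zero-point energy of a further step of this class is estimated by its electronic reaction energy plus 4.7 kcal/mol, the margin being 0.4 kcal/mol, as far as that range reaches from the median; a margin here is on the correction alone, not on the reaction energy's own accuracy. On this step, by the count of molecules alone, -47.4 kcal/mol plus 4.5 kcal/mol gives -42.9 kcal/mol, 0.7 kcal/mol from the computed -42.2 kcal/mol: inside the count's margin of 1.1 kcal/mol. The class's rule on this step: -47.4 kcal/mol plus 4.7 kcal/mol gives -42.7 kcal/mol, 0.5 kcal/mol from the computed -42.2 kcal/mol, outside the class's margin of 0.4 kcal/mol; the nearer estimate is the class's.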